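In the reaction `C/[N+:8]([CH2-:9])=[CH:1]/C#N.O=C(C(F)(F)F)[CH:3]=[CH2:5]>>C[N:8]1[CH2:9][CH2:5][C@@H:3](C(=O)C(F)(F)F)[C@@H:1]1C#N`, a cyano group sits on C1 of the one molecule and a trifluoroacetyl group on C3 of the other. As drawn, from left to right, this step is a 1,3-dipolar cycloaddition of an azomethine ylide to an alkene. The ylide `[CH2-:9]/[N+:8](C)=[CH:1]\C#N` offers a chain of three atoms: C1, N8 and C9. N8 stands in the middle of this chain, carries a methyl group and a formal positive charge, and is drawn with a double bond to C1 and a single bond to C9. C9 is a methylene end with a formal negative charge, and C1 bears one hydrogen beside its cyano group. The alkene `[CH2:5]=[CH:3]C(=O)C(F)(F)F` offers two carbons. C5 is a terminal methylene carbon with two hydrogens, and C3 bears one hydrogen and the carbonyl carbon of the ketone, whose other substituent is a trifluoromethyl group. Two bonds form between the molecules. C1-C3 joins the carbon with the cyano group to the carbon with the ketone, and C9-C5 joins the two methylene ends. In the same step, C3-C5 drops to a single bond. The carbonyl group, the cyano group and the trifluoromethyl group appear unchanged in the product. The product `C[N:8]1[CH2:9][CH2:5][C@@H:3](C(=O)C(F)(F)F)[C@@H:1]1C#N` contains a new five-membered ring made up of N8, C9, C5, C3 and C1, and it carries formal charges on neither N8 nor C9. N8 now bears three single bonds, to the methyl group, C9 and C1. C1 bears the cyano group and C3 the trifluoroacetyl group, each with one hydrogen, and both carbons are drawn as stereocentres. The geometries come from B3LYP-D3(BJ)/def2-SVP; the barriers, electronic energies in the gas phase, count from the complex of the two partners. The two molecules first bind to a complex that lies 15.3 kcal/mol below them at B3LYP-D3(BJ)/def2-SVP; the saddle point lies above that complex and 14.8 kcal/mol below the separated molecules: hence the barriers here count from the complex. Keep basis-set superposition in mind: with a double-zeta basis, partners that sit close use each other's basis functions, so the complex and the saddle point both come out a few kcal/mol too low relative to the separated molecules. From B3LYP-D3(BJ)/def2-SVP to B3LYP-D3(BJ)/def2-TZVP this step's barrier goes from 0.5 kcal/mol to 0.7 kcal/mol: by +0.2 kcal/mol. Among the 308 steps of its class computed alike the median move is +1.4 kcal/mol; between +0.8 kcal/mol and +1.9 kcal/mol lie eight of ten: this step lies under the lower end of that span. A next step of this class computed alike: its barrier at B3LYP-D3(BJ)/def2-SVP plus the class's median, give or take 0.6 kcal/mol, is what to expect at B3LYP-D3(BJ)/def2-TZVP: it held in eight of ten or more of these steps. For this step the sum is 1.9 kcal/mol and the barrier at B3LYP-D3(BJ)/def2-TZVP 0.7 kcal/mol: 1.2 kcal/mol apart, outside the allowance; without the median added the miss is 0.2 kcal/mol; this step is itself among the 308 steps counted.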